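How do the two orientations in which the azide `[N-:6]=[N+:7]=[N:2]c1cccc(Cl)c1` can add across the alkene `C/[CH:8]=[CH:4]/[N+](=O)[O-]` compare, from the bonds they make to their transition states and barriers?

The answer starts from the structures as drawn. In the azide, N2 carries the aryl ring with its meta chlorine, N7 is the central nitrogen and N6 is the unsubstituted terminal nitrogen. In the alkene, C4 carries the nitro group and C8 carries the methyl group. Two pairings of the azide ends with the alkene carbons are possible. The path called nitro-bearing carbon at substituted nitrogen is drawn as `Clc1cccc([N:2]=[N+:7]=[N-:6])c1.C/[CH:8]=[CH:4]/[N+](=O)[O-]>>C[C@@H:8]1[N:6]=[N:7][N:2](c2cccc(Cl)c2)[C@H:4]1[N+](=O)[O-]`, and N2-C4 and N6-C8 form in it. The path called nitro-bearing carbon at terminal nitrogen is drawn as `Clc1cccc([N:2]=[N+:7]=[N-:6])c1.C/[CH:8]=[CH:4]/[N+](=O)[O-]>>C[C@H:8]1[N:2](c2cccc(Cl)c2)[N:7]=[N:6][C@@H:4]1[N+](=O)[O-]`, and N2-C8 and N6-C4 form in it. Both products hold a five-membered ring of three nitrogens and two carbons. In the former product the aryl-bearing N2 stands next to the nitro-bearing C4; in the latter it stands next to the methyl-bearing C8.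

The forecaster reasoned that N2 was the nucleophilic end of the azide and that N6 was its electrophilic end. It judged that C8 would accept the nucleophile because attack there would push electron density onto the nitro group. The forecaster pictured N2 reaching toward C8 and the negative character left on C4 closing onto N6. It argued that the other pairing would fight the polarization of both partners. The forecaster judged that the electronic preference would outweigh the methyl group on C8. The forecaster expected that the path with the nitro-bearing carbon at terminal nitrogen would have the lower barrier by a clear margin.

Unless something else is named, an energy here is an electronic energy at ωB97M-V/def2-TZVP on geometries from B3LYP-D3(BJ)/def2-SVP in the gas phase and a barrier is counted from the separated molecules. Concerning the two barriers, the blind forecast that the nitro-bearing carbon at terminal nitrogen path would have the lower barrier does not hold: the barrier in electronic energy above the separated molecules at ωB97M-V/def2-TZVP//B3LYP-D3(BJ)/def2-SVP in the gas phase on the nitro-bearing carbon at terminal nitrogen path, 18.2 kcal/mol, and that on the nitro-bearing carbon at substituted nitrogen path, 19.0 kcal/mol, are about the same.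

Each path now has to be followed to its transition state. The bond orders are of Wiberg's kind, in the IAO basis, at B3LYP-D3(BJ)/def2-SVP. For the orientation that joins N2 to C4 and N6 to C8, N2-C4 has covered 32% of the way to its product bond order at the transition state of the nitro-bearing carbon at substituted nitrogen path, and N6-C8 has covered 43% of the way to its product bond order. In the rival orientation N2 meets C8 and N6 meets C4: N2-C8 has covered 38% of the way to its product bond order at the transition state of the nitro-bearing carbon at terminal nitrogen path, and N6-C4 has covered 34% of the way to its product bond order. N2-C8 and N6-C4 are about equally far along at the transition state of the nitro-bearing carbon at terminal nitrogen path.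

The two saddle points can now be set beside each other, one question at a time. Taking both forming bonds of each path, the mean share of their change in bond order that the two forming bonds have made at the transition state of the nitro-bearing carbon at terminal nitrogen path, 36%, and that at the transition state of the nitro-bearing carbon at substituted nitrogen path, 38%, are about the same. On the balance between the two forming bonds, the synchronicity at the transition state of the nitro-bearing carbon at substituted nitrogen path, 0.85, is smaller than that at the transition state of the nitro-bearing carbon at terminal nitrogen path, 0.94. As for the position along the path, the transition state is early in both paths.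

The heights of the two saddle points come next: the barrier in electronic energy above the separated molecules at ωB97M-V/def2-TZVP//B3LYP-D3(BJ)/def2-SVP in the gas phase of the nitro-bearing carbon at substituted nitrogen path and that of the nitro-bearing carbon at terminal nitrogen path lie 0.8 kcal/mol apart, which counts as about the same. The nitro-bearing carbon at terminal nitrogen path and the nitro-bearing carbon at substituted nitrogen path lie too close to name a winner.

Now the two products: the reaction energy in electronic energy between the separate, relaxed molecules of the two sides at ωB97M-V/def2-TZVP//B3LYP-D3(BJ)/def2-SVP in the gas phase on the nitro-bearing carbon at terminal nitrogen path, -27.8 kcal/mol, is higher than that on the nitro-bearing carbon at substituted nitrogen path, -31.2 kcal/mol. A second pair of barriers completes the comparison: the barrier in electronic energy above the separated molecules at B3LYP-D3(BJ)/def2-SVP in the gas phase on the nitro-bearing carbon at terminal nitrogen path, 12.5 kcal/mol, and that on the nitro-bearing carbon at substituted nitrogen path, 12.7 kcal/mol, are about the same.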